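`[H]/N=[C:5](/C)[N:3](N)[CH2:4][OH:8]`

Three bonds carry this reaction: C5-O8 forms, while N3-C5 breaks and C4-O8 breaks. The labelled reactant is `[H]/N=[C:5](/C)[N:3](N)[CH2:4][OH:8]`. In it N3 is a nitrogen atom with three neighbours other than hydrogen: an amino group, the methylene carbon C4 and the imine-type carbon C5. C5 also bears a methyl group and is doubly bonded to a nitrogen atom that holds one hydrogen. C4 bears the hydroxyl oxygen O8. The chain C5, N3, C4, O8 is therefore continuous in the drawn reactant, and the new bond joins its two ends. The reacting atoms form a ring of four atoms at the transition state. On the product side stand two molecules, `N[N:3]=[CH2:4]` and `[H]/N=[C:5](/C)[OH:8]`. In the former, C4-N3 rises to a double bond. In the latter, the hydroxyl group sits on C5, with its hydrogen still on O8, and the methyl group and the imine nitrogen are unchanged.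

Several things are open once the structures have been read. How high is the barrier for moving a hydroxyl group across four atoms? Where on the path does the transition state lie? How far have the two breaking bonds come there, one set against the other? Does the path pass through one stage or through several?

Two conventions are needed for what comes next. For the bonds, by bond order is meant the Wiberg bond order in the IAO basis, by charge the IAO charge. For the energies, energies are given in electronic energy at B3LYP-D3(BJ)/def2-SVP in the gas phase, unless something else is named, and a barrier is counted from the minimum at the reactant end of the path.

The place to look on the reactant side of the path is the distance between O8 and C5, set beside the two bonds that O8 and C5 still hold. The computed path shows that 25% into the stretch of the path in which the bonds change, the electronic energy at B3LYP-D3(BJ)/def2-SVP in the gas phase stands at 48.3 kcal/mol above the minimum at the reactant end of the path; C5-O8 is 1.98 Å long (bond order 0.18), N3-C5 is 1.69 Å long (0.77), C4-O8 is 1.62 Å long (0.82).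

The next thing to locate is the top of the profile. According to the calculation, the transition state lies at 48% of the stretch of the path in which the bonds change, and judged by how far the bond changes have come, the transition state is central. As for the two breaking bonds, N3-C5 and C4-O8 are about equally far along at the transition state. On the course of the whole change, the path has a single stage.

Beyond the top the same three distances are worth reading again, now with attention to what still links the two fragments. There, 76% into the stretch of the path in which the bonds change, the electronic energy at B3LYP-D3(BJ)/def2-SVP in the gas phase stands at 48.2 kcal/mol above the minimum at the reactant end of the path; C5-O8 is 1.52 Å long (bond order 0.85), N3-C5 is 2.13 Å long (0.14), C4-O8 is 2.14 Å long (0.08).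

The height of the top remains. The path's own level yields a barrier of 71.3 kcal/mol in electronic energy above the minimum at the reactant end of the path at B3LYP-D3(BJ)/def2-SVP in the gas phase. A single-point energy on the same geometries gives a barrier of 73.0 kcal/mol in electronic energy above the minimum at the reactant end of the path at ωB97M-V/def2-TZVP//B3LYP-D3(BJ)/def2-SVP in the gas phase.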